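I start with what is drawn. Take the 3-chlorophenyl member: `Clc1cccc([N:9]=[N+:1]=[N-:3])c1.N#C[C:6](C#N)=[CH2:5]>>N#C[C:6]1(C#N)[N:3]=[N:1][N:9](c2cccc(Cl)c2)[CH2:5]1`. The azide `[N-:3]=[N+:1]=[N:9]c1cccc(Cl)c1` meets the alkene `[CH2:5]=[C:6](C#N)C#N`. Two bonds form. N9 bonds to C5, the methylene end of the alkene. N3, the terminal nitrogen of the azide, bonds to C6, and C6 carries both cyano groups. C5-C6 drops to a single bond, and so does N1-N9. The product as drawn has a five-membered ring. Now the other member. Its azide is `CSc1ccc([N:9]=[N+:1]=[N-:3])cc1`, and its alkene is the same. I fix the one change: the aryl group on N9. That group sits directly on an atom that gains a bond. Its chlorine or methylthio group stands out on the ring, off the reacting atoms.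

What should that change do? The forecaster reasoned that the alkene would be the electrophilic partner and that the azide would act as the nucleophile. It reasoned that positive charge would build on N9 and spread into the attached ring. A methylthio group in the para position should feed a sulfur lone pair through the ring toward that nitrogen. That donation should also raise the azide's occupied frontier orbital. A chlorine in the meta position should offer only inductive withdrawal, which the forecaster thought would destabilize that charge. The forecaster expected the 4-(methylthio)phenyl member to have the lower barrier, and it guessed a size for the gap.

Barriers are counted from the separated molecules; unless something else is named they are given in electronic energy, in the gas phase, at ωB97M-V/def2-TZVP//B3LYP-D3(BJ)/def2-SVP. The ordering comes now: the blind forecast that the 4-(methylthio)phenyl member would have the lower barrier holds: the barrier in electronic energy above the separated molecules at ωB97M-V/def2-TZVP//B3LYP-D3(BJ)/def2-SVP in the gas phase for the 4-(methylthio)phenyl member, 14.5 kcal/mol, is lower than that for the 3-chlorophenyl member, 16.0 kcal/mol. The blind forecast of 1.5 kcal/mol for the gap by which the 4-(methylthio)phenyl member would lie below the other, both barriers taken in electronic energy above the separated molecules at ωB97M-V/def2-TZVP//B3LYP-D3(BJ)/def2-SVP in the gas phase, came out exactly right, which counts as a hit. Going from one member to the other, the barrier in electronic energy above the separated molecules at ωB97M-V/def2-TZVP//B3LYP-D3(BJ)/def2-SVP in the gas phase of the 3-chlorophenyl member lies 1.5 kcal/mol above that of the 4-(methylthio)phenyl member.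

I turn to the transition states, and I fix one term for them: bond orders are Wiberg bond orders in the IAO basis, at B3LYP-D3(BJ)/def2-SVP. I look at N9-C5 now, the bond at the changed group, and then at N3-C6, the bond at the terminal nitrogen. N3-C6 at the transition state of the 3-chlorophenyl member, 2.38 Å, is longer than N9-C5, 1.92 Å. I set the second member beside it. N3-C6 at the transition state of the 4-(methylthio)phenyl member, 2.38 Å, is longer than N9-C5, 1.92 Å. For that member alone, at the transition state of the 4-(methylthio)phenyl member, N3-C6 is less advanced than N9-C5. I put the two side by side: the two members are about the same in the N9-C5 distance, the N3-C6 distance, the mean share of their change in bond order that the two forming bonds have made and the synchronicity, all at the transition state. Where on the path do they stand? The transition state is early in both members.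

Where does the step end? The reaction energy in electronic energy between the separate, relaxed molecules of the two sides at ωB97M-V/def2-TZVP//B3LYP-D3(BJ)/def2-SVP in the gas phase for the 4-(methylthio)phenyl member, -20.7 kcal/mol, and that for the 3-chlorophenyl member, -20.3 kcal/mol, are about the same.

One last check on the barriers, with the geometry's functional and basis. The barrier in electronic energy above the separated molecules at B3LYP-D3(BJ)/def2-SVP in the gas phase for the 3-chlorophenyl member, 11.2 kcal/mol, is higher than that for the 4-(methylthio)phenyl member, 9.8 kcal/mol.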